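Put this step on the board and read it with me: `C[S@@:4](=[O:6])[C:8]1(C)CC[CH2:1]1>>C[S:4][OH:6].C[C:8]1=[CH:1]CC1`. The forecaster pictured a single concerted motion on seeing these structures. It pictured O6 reaching over to take H1 from C1 while the bond from S4 to C8 would break.

The step drawn here, read from left to right, is a sulfoxide syn elimination.

Now read the drawing as you would at your desk. S4 carries O6 and a methyl group, and it is bonded to C8. C8 bears a further methyl group and is joined in the ring to C1. The carbon ring has four members. H1-O6 forms, H1-C1 breaks, C8-S4 breaks, S4-O6 drops from a double to a single bond, and C1-C8 gains double-bond character.

So how high should the climb be? The forecaster reasoned that a carbon-sulfur bond at a tertiary carbon would be weak. It reasoned that the emerging trisubstituted alkene would also help, and that both should lower the barrier relative to a simple primary case. What would pull the other way? The forecaster argued that an alkene inside so small a ring would gain less stabilization than an open-chain one, which should push the barrier back up. It expected the cyclic arrangement of the moving atoms to cost something when wrapped around the small ring. The forecaster concluded that these effects would roughly cancel, and that the barrier should stay close to that of an ordinary alkyl case.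

And the geometry? The forecaster pictured H1 roughly midway between C1 and O6. It expected H1-C1 to be clearly stretched and H1-O6 to remain clearly longer than in the product. It expected C8-S4 to be partly broken, and the transition state would be central between reactant and products.

Now take the calculation bond by bond. What happens to the bond that H1 leaves? Along the path you meet H1-C1 at 1.10 Å at the reactant end of the path and then H1-C1 at 1.33 Å at the transition state. The forecast of 1.38 Å for H1-C1 turned out 0.05 Å too long, which counts as a hit.

Where does the hydrogen stand on the oxygen side? The optimised saddle point has H1-O6 at 1.28 Å. The forecast of 1.28 Å for H1-O6 turned out exactly right, which counts as a hit. For scale, keep in mind H1-O6 at 0.98 Å at the product end of the path.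

What of the carbon-sulfur bond? The path takes you from C8-S4 at 1.87 Å at the reactant end of the path to C8-S4 at 2.50 Å at the transition state. The torsion across these atoms comes to an angle H1-C1-C8-S4 of 0° at the transition state.

Which motion carries the molecule over the top? The saddle point has a single imaginary frequency of 1074i cm-1. H1-O6 makes up 53% of the stretching of the three forming and breaking bonds in the imaginary mode, H1-C1 makes up 47% of the stretching of the three forming and breaking bonds in the imaginary mode and C8-S4 makes up 0% of the stretching of the three forming and breaking bonds in the imaginary mode.

How far has each bond come? Here the bond orders are of Wiberg's kind, in the IAO basis and the charges are IAO charges, at B3LYP-D3(BJ)/def2-SVP. At the saddle point you read H1-O6 with a bond order of 0.41 at the transition state, H1-C1 with a bond order of 0.47 and C8-S4 with a bond order of 0.34. Beside them stands C1-C8 with a bond order of 1.32. The bond order of C8-S4 at the transition state, 0.34, is smaller than that of H1-C1, 0.47. Now turn these into progress: H1-O6 stands at 49% of its change in bond order at the transition state, H1-C1 stands at 51% of its change in bond order and C8-S4 stands at 59% of its change in bond order. The three forming and breaking bonds have made 53% of their change in bond order on average, and the blind forecast that the transition state would be central holds: the saddle point is central. H1-C1 and H1-O6 are about equally far along at the transition state, and along the path H1-C1 and H1-O6 change together. Along the path the bonds change in one stage.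

What happens to the charges on the way up? Sulfur carries S4 with a charge of 1.01 e at the reactant end of the path and then S4 with a charge of 0.58 e at the transition state. Its oxygen has O6 with a charge of -0.88 e at the reactant end of the path and then O6 with a charge of -0.70 e at the transition state. The travelling hydrogen has H1 with a charge of 0.14 e at the reactant end of the path and then H1 with a charge of 0.23 e at the transition state.

Your remaining question is the height of the climb. Unless something else is named, barriers are counted from the minimum at the reactant end of the path and given in electronic energy, in the gas phase, at ωB97M-V/def2-TZVP//B3LYP-D3(BJ)/def2-SVP. Before the barrier itself, look at the two ends: the calculation assigns the step a reaction energy of 16.5 kcal/mol at ωB97M-V/def2-TZVP//B3LYP-D3(BJ)/def2-SVP in the gas phase, in electronic energy, between the minima at the two ends of the path. How does a surrounding medium enter? Going from the gas phase to the SMD (solvation model based on density) continuum model of acetonitrile at B3LYP-D3(BJ)/def2-SVP, in electronic energy, raises the barrier, counted from the reactant at its lowest located minimum, by 1.4 kcal/mol. Going from the gas phase to the SMD (solvation model based on density) continuum model of toluene at B3LYP-D3(BJ)/def2-SVP, in electronic energy, moves the barrier, counted from the reactant at its lowest located minimum, by 0.4 kcal/mol: the two values count as about the same. And how high is the barrier at each level you might pick? Keeping the structures of the saddle point and of the minima on both sides as B3LYP-D3(BJ)/def2-SVP gave them, the barrier in electronic energy above the minimum at the reactant end of the path in the gas phase is 26.8 kcal/mol at B3LYP-D3(BJ)/def2-SVP, 29.5 kcal/mol at B3LYP/6-31G(d), 28.8 kcal/mol at PBE0-D3(BJ)/def2-SVP, 35.9 kcal/mol at PBE0-D3(BJ)/def2-TZVP and 39.6 kcal/mol at ωB97M-V/def2-TZVP. The blind forecast of 30.0 kcal/mol for the barrier in electronic energy above the minimum at the reactant end of the path at ωB97M-V/def2-TZVP//B3LYP-D3(BJ)/def2-SVP in the gas phase turned out 9.6 kcal/mol too low.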